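Which bonds change in the step `C[B:2](C)[CH2:1]/[CH:5]=[CH:6]/CC#N>>C[B:2](C)[C@H:6](CC#N)[CH:5]=[CH2:1]`, and what is its barrier? The bond B2-C6 has to be made and the bond B2-C1 has to be broken. As drawn, from left to right, this step is a 1,3-borotropic shift of an allylboron compound. The reactant `C[B:2](C)[CH2:1]/[CH:5]=[CH:6]/CC#N` is a neutral open-chain molecule with no ring and no formal charge. Its boron atom B2 carries two methyl groups and the methylene carbon C1, and so has three bonds to carbon. C1 is bonded to C5, and C5 is joined to C6 by a double bond, drawn trans. C5 carries one hydrogen. C6 also carries one hydrogen, together with a side chain of one methylene carbon bearing the cyano group. C1 has two hydrogens beside its bonds to B2 and C5. C1, C5 and C6 are the reacting carbons; the two methyl groups on B2 and the side chain on C6 are drawn unchanged on both sides of the arrow. In the same step C1-C5 rises to a double bond and C5-C6 drops to a single bond. The product `C[B:2](C)[C@H:6](CC#N)[CH:5]=[CH2:1]` has B2 bonded to C6, which is now a stereocentre bearing boron, hydrogen, the side chain and C5, and C1 is a terminal methylene end double-bonded to C5. Gas phase, electronic energies, barriers from the reactant at its lowest located minimum; the geometries come from B3LYP-D3(BJ)/def2-SVP. The barrier of this step: 11.5 kcal/mol at M06-2X/def2-TZVP; 13.2 kcal/mol at ωB97M-V/def2-TZVP; the move, +1.7 kcal/mol. The class's own record, 131 steps computed alike: a median move of +1.5 kcal/mol, eight of ten from +1.2 kcal/mol to +1.8 kcal/mol: this step lies inside that span. A next step of this class computed alike: its barrier at M06-2X/def2-TZVP plus the class's median, give or take 0.3 kcal/mol, is what to expect at ωB97M-V/def2-TZVP: it held in eight of ten or more of these steps. For this step too the sum came within the allowance: 13.0 kcal/mol, 0.2 kcal/mol from its barrier at ωB97M-V/def2-TZVP; without the median added the miss is 1.7 kcal/mol; this step is itself among the 131 steps counted.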